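How high is the barrier for carrying the amide group of this molecule from its starting form to its final form? The drawing sets the scene: `O=S(=O)(c1c(F)c(F)c(F)c(F)c1F)Nc1c[c:2]([NH:6][C:4]([CH2:1]NC(C)=O)=[O:5])c(OC)cc1`. What happens here is a turn around the carbon-nitrogen bond of an N-aryl amide. Every bond stays in place along the way, and the drawing serves for start and end alike. The axis is C4-N6. On the carbon side of that axis sit the carbonyl oxygen O5 and the methylene carbon C1, and C1 leads on to the nitrogen of an acetylated amine. On the nitrogen side sit the hydrogen H6 and the aromatic ring carbon C2. That ring carries a methoxy group on the carbon beside C2. Opposite the methoxy carbon, the ring carries a nitrogen joined through a sulfonyl group to a fully fluorinated benzene ring. The origin of both geometries and energies is OrbMol v2, which is a neural network potential.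

The drawing leaves several matters open. Which group on N6 faces O5 at each end of the motion? Which way do H6 and C2 pass the carbonyl group? Does the aromatic ring stay behind while the amide turns? Does C4-N6 keep its length on the way up, and do the bonds at N6 stay in one plane?

The ends of the motion come first. In the starting form C2 stands on the side of O5, and in the final form H6 does. At the top of the barrier both groups on N6 lean toward O5, one on each face of the carbonyl plane. The torsions trace the path between these forms. At the top of the barrier the torsion angle O5-C4-N6-H6 comes to 74°; it is about 170° in the starting form and about 10° in the final form. The torsion O5-C4-N6-C2 runs from about 5° through -56° at the top of the barrier to about -165°. The group joined through C2-N6 turns as well. The bonds around the axis give the shape at each point. C4-N6 is 1.36 Å in the starting form, 1.44 Å at the top of the barrier and 1.36 Å in the final form. The sum of the three bond angles at N6 goes from 359° in the starting form to about 340° at the top of the barrier and to 360° in the final form. C4-O5 stands at 1.20 Å at the top of the barrier, against 1.22 Å in the starting form and 1.22 Å in the final form. C4-C1 passes from 1.53 Å in the starting form to 1.51 Å at the top of the barrier and to 1.53 Å in the final form.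

The energies complete the picture. The zero is the starting minimum, with gas-phase electronic energy. The path from the starting form climbs a barrier of 12.0 kcal/mol. The path began from one starting conformer. Counted from the start, the final form is 2.2 kcal/mol higher. Just one of the two paths over the top was computed. The computed path also gives a barrier of 9.8 kcal/mol for the way back. The potential was fitted to ωB97M-V with def2-TZVPD.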